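How far along its path does the saddle point of this step lie, and does the step go with its class?

Let's begin with the bonds to be made and broken, read by their labels off the reaction as drawn: `[F:3][C:2][F:9].O=C(C(F)(F)F)[C:5]#[C:8]c1ccccc1>>O=C(C(F)(F)F)[C:5]1=[C:8](c2ccccc2)[C@:2]1([F:3])[F:9]`. As drawn, from left to right, this step is an addition of a singlet carbene to an alkyne (a cyclopropene forms).

Two bonds form, C2-C5 and C2-C8, and both end at the same atom, C2. None of the bonds in the drawing breaks. C5-C8 is a triple bond on the left and a double bond on the right, so it drops to a double bond.

Now take the molecules one at a time. The first reactant, `[F:3][C:2][F:9]`, is difluorocarbene: C2 carries two atoms, F3 and F9, and nothing else. Those two fluorines stand directly on the reacting carbon, and they stay there in the drawn product, where F3-C2 and C2-F9 are single bonds as they were on the left.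

The second reactant, `O=C([C:5]#[C:8]c1ccccc1)C(F)(F)F`, is the alkyne. Its two triple-bonded carbons, C5 and C8, carry different groups. C5 bears a carbonyl carbon, and that carbonyl carbon carries an oxygen and a trifluoromethyl group, which places the trifluoromethyl group one atom beyond the carbonyl carbon. C8 bears a phenyl ring, attached directly. Neither C5 nor C8 bears a hydrogen.

In the product, `O=C([C:5]1=[C:8](c2ccccc2)[C:2]1([F:3])[F:9])C(F)(F)F`, the atoms C2, C5 and C8 make up a three-membered ring, and the double bond C5-C8 lies inside that ring. C2 is the ring corner that holds F3 and F9. C5 keeps its trifluoromethyl ketone group, and C8 keeps its phenyl ring, so these two groups sit on neighbouring ring atoms. The atoms of the two reactants all stand in the one product.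

Read from C2, the two new bonds have different surroundings in the drawing. C2-C5 joins the fluorine-bearing carbon to the carbon with the carbonyl group, and C2-C8 joins it to the carbon with the phenyl ring.

Counted from the complex of the two partners, the energies are electronic, at B3LYP-D3(BJ)/def2-SVP in the gas phase; how far a bond has come is measured by the share made of its change in Wiberg bond order from end to end of the path. The step has a barrier of 10.0 kcal/mol and a reaction energy of -51.2 kcal/mol. At the saddle point C2-C5 measures 2.56 Å (bond order 0.24) and C2-C8 measures 2.07 Å (bond order 0.34). 29%: so far, on the mean, the two forming bonds have come at the saddle point; over 112 steps of the class, computed alike, the median is 25%, and the middle eight tenths run from 19% to 36%: this step lies inside that span. Halved at the median of their reaction energies, -65.7 kcal/mol, these steps show a median of 25% at the saddle points of the more downhill half and of 28% in the other half: in this class the bonds have come less far at the saddle points of the more downhill steps; this step is of the less downhill half. Three classes computed alike, in the order of their median reaction energies, each with that median and with the median of how far the bonds have come at its saddle points: this step's class, 112 steps: -65.7 kcal/mol, 25%; a [4+2] cycloaddition of an alpha-oxoketene with a carbonyl compound to a 1,3-dioxin-4-one, 136 steps: -22.6 kcal/mol, 24%; a retro-hetero-Diels-Alder loss of carbon dioxide from a 3,6-dihydro-2-pyranone to a diene, 494 steps: -0.4 kcal/mol, 53%. Within 11 points of the median of this step's class: there lie eight of ten or more of its steps, and so much a next step of the class has to allow for; less far the more downhill that next step is.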